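I start with the groups on `C=[C:2]([OH:3])[C:7](=C)/[N:4]=[CH:8]\N`. C2 carries the hydroxyl group, O3 with H3, and a methylene end. C7 is bonded to C2 and carries a second methylene end. C7 also carries N4. N4 is double-bonded to C8, and C8 bears an amino group. The hydrogen H3 on O3 and the carbon C8 sit at the two ends of this chain of atoms.

Here is the step as drawn: `C=[C:7](/[N:4]=[CH:8]\N)[C:2](=C)[OH:3]>>C=[C:2]=[O:3].C=[C:7]=[N:4][CH2:8]N`. I read off the changes. C8-H3 forms. O3-H3 breaks. C2-C7 breaks. One bond forms, two break, and one molecule becomes two: `C=[C:2]=[O:3]` and `C=[C:7]=[N:4][CH2:8]N`. C2-O3 rises to a double bond. C7-N4 rises to a double bond. C8-N4 drops to a single bond. At the saddle point the reacting atoms form a ring of six atoms: H3, O3, C2, C7, N4 and C8.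

The saddle point and the minima on both sides were optimised at B3LYP-D3(BJ)/def2-SVP. Every other level here is a single point on those geometries. What does the dispersion term do to the barrier? What does M06-2X/def2-TZVP do to it? And how high is the barrier at each level?

I fix the convention now: energies are given in electronic energy at B3LYP-D3(BJ)/def2-SVP in the gas phase, unless something else is named, and a barrier is counted from the minimum at the reactant end of the path.

I take the dispersion term. At B3LYP-D3(BJ)/def2-SVP, in electronic energy, the D3(BJ) dispersion term moves the barrier, counted from the minimum at the reactant end of the path, by 0.7 kcal/mol, which counts as about the same.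

I go on to the other level. Set against B3LYP-D3(BJ)/def2-SVP, M06-2X/def2-TZVP//B3LYP-D3(BJ)/def2-SVP raises the barrier, counted from the minimum at the reactant end of the path, by 6.8 kcal/mol, both in electronic energy in the gas phase.

Now I write down the barriers themselves. The barrier in electronic energy above the minimum at the reactant end of the path in the gas phase, always with the saddle point and the minima on both sides as optimised at B3LYP-D3(BJ)/def2-SVP, comes to 76.1 kcal/mol at B3LYP-D3(BJ)/def2-SVP, 76.8 kcal/mol at B3LYP/def2-SVP and 82.9 kcal/mol at M06-2X/def2-TZVP.

Now the reaction energies. For this step I note a reaction energy in electronic energy between the minima at the two ends of the path at B3LYP-D3(BJ)/def2-SVP in the gas phase that comes to 32.9 kcal/mol. Next I set down a reaction energy in electronic energy between the minima at the two ends of the path at B3LYP/def2-SVP//B3LYP-D3(BJ)/def2-SVP in the gas phase that comes to 31.4 kcal/mol. The same two minima also carry a reaction energy in electronic energy between the minima at the two ends of the path at M06-2X/def2-TZVP//B3LYP-D3(BJ)/def2-SVP in the gas phase that comes to 29.2 kcal/mol.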